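I start with the drawing: `c1(oc2c(n1)cccc2)SCC(NCCSC[c:5]1occ[cH:8]1)=O.[CH3:3]>>C1=CO[C:5](CSCCNC(CSc2nc3ccccc3o2)=O)[C@H:8]1[CH3:3]`. C8 sits in the five-membered ring, carries one hydrogen and is bonded to C5. C5 carries the ring oxygen and a methylene group. Out from C5 the side chain runs through that methylene group, a sulfur atom, an ethylene unit and the amide nitrogen. The methyl radical brings C3 with its unpaired electron. As drawn, the step is an attack of a small carbon radical on a ring carbon of a five-membered aromatic ring. I list the bond changes. One bond forms: C8-C3. No bond breaks. C5-C8 becomes single. In the product, C8 carries both its hydrogen and C3, and C5 is drawn as the radical carbon. Two questions now. How close are C8 and C3 in the transition structure? How much has C5-C8 changed there? I begin with C5-C8 at 1.35 Å at the reactant end. Then I have C8-C3 of length 2.17 Å at the saddle point beside C5-C8 measuring 1.38 Å in the transition state. Next I have a C8-C3 separation of 1.53 Å at the path's end beside a C5-C8 length of 1.50 Å at the path's product end. Now I turn to the energy: values are gas-phase free energy (low modes after Grimme, 1 atm and 298 K), counted from the separated molecules. Both geometries and energies were taken from OrbMol v2 (a neural network potential). What is the barrier? This addition has a 22.3 kcal/mol barrier. And how do the two sides compare? I note a reaction energy that comes to -2.7 kcal/mol between the separated, relaxed molecules of both sides. The path was followed from a single starting conformer. The potential was fitted to ωB97M-V in def2-TZVPD. To match DFT on similar steps, the energy of the separated reactants was raised by four tenths of a kcal/mol.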